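Two bonds have to change in `CCC[N+:3]([BH3-:8])=[CH2:5]>>CCC[N:3]([BH2:8])[CH3:5]`: H8-C5 forms and B8-H8 breaks. The step drawn here, read from left to right, is a hydride shift from boron to carbon in the Lewis adduct of a borane and an imine. The step starts from the Lewis adduct of the borane and the imine, and the B-N bond stays; the saddle point and the path are computed here for that adduct alone, in the gas phase. In the reactant, N3 carries a formal positive charge and has three neighbours: a propyl chain, B8 by a single bond and C5 by a double bond. C5 is a methylene end with two hydrogens. B8 carries a formal negative charge and three hydrogens, H8 among them. C5-N3 drops to a single bond. In the product, C5 bears three hydrogens as a methyl group, B8 bears two hydrogens, and both N3 and B8 are formally neutral. Both barriers are electronic energies in the gas phase, counted from the reactant at its lowest located minimum, on geometries from B3LYP-D3(BJ)/def2-SVP. From B3LYP/def2-SVP to B3LYP-D3(BJ)/def2-SVP this step's barrier goes from 29.5 kcal/mol to 30.3 kcal/mol: by +0.8 kcal/mol. Eight of ten of the 108 steps of its class computed alike show a move between -0.5 kcal/mol and +0.6 kcal/mol, with a median of 0.0 kcal/mol: this step lies over the upper end of that span. The class's median move is small, 0.0 kcal/mol, so it is the allowance that counts; the barrier at B3LYP-D3(BJ)/def2-SVP of a next step computed alike is estimated by its barrier at B3LYP/def2-SVP with the class's median added, give or take 0.6 kcal/mol: in eight of ten cases or more a counted step stayed within the allowance. Before anything is added, this step's two barriers stand 0.8 kcal/mol apart; counting the median in, the sum is 29.5 kcal/mol, the distance 0.8 kcal/mol: outside the allowance. This step is itself among the 108 steps counted.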